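Three bonds form or break in this fragmentation, and they can be read off the labelled structures: `C=C[C:5]([C:6](=O)[CH2:2][OH:1])=[CH2:4]>>[O:1]=[CH2:2].C=C[C:5](=[C:6]=O)[CH3:4]`. As drawn, the reactant is a hydroxymethyl ketone whose carbonyl carbon also bears a branched diene unit, with a terminal methylene group and a vinyl group on the same carbon. The products are formaldehyde and a ketene that carries a methyl group and the untouched vinyl group. C4-H1 forms, O1-H1 breaks and C2-C6 breaks; the reacting atoms form a ring of six atoms at the transition state. For the far side of the hydrogen transfer, at the product end of the path the product molecules lie side by side in one complex.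

In the order reactant end of the path, transition state, product end, the bonds that change have these Wiberg orders (IAO basis, at B3LYP-D3(BJ)/def2-SVP): C4-H1 0.00, 0.58, 0.94; O1-H1 0.87, 0.31, 0.01; C2-C6 0.96, 0.49, 0.01; C2-O1 0.99, 1.40, 1.97; C6-C5 1.02, 1.23, 1.60; C5-C4 1.78, 1.24, 0.99.

O1-H1 is the bond of the hydroxyl group, and C2-C6 joins the hydroxymethyl carbon to the carbonyl carbon. In the calculation, of the bonds that form or break, O1-H1, which breaks, has come furthest at the transition state, 65% of its change in bond order, and C2-C6, which breaks, least, 49%. The hydroxyl hydrogen H1 is the atom that passes from oxygen to the methylene carbon, and its motion marks the vibration that carries the ring of reacting atoms over the saddle point: O1-H1 makes up 58% of the stretching of the three forming and breaking bonds in the transition state's imaginary mode (1016i cm-1): the largest share.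

Atom by atom, the IAO charge, at B3LYP-D3(BJ)/def2-SVP, in e at these three places: H1 0.34, 0.23, 0.15; O1 -0.52, -0.45, -0.36; C2 -0.08, -0.01, 0.14; C6 0.34, 0.36, 0.43; C5 -0.04, -0.01, -0.18; C4 -0.25, -0.39, -0.37.

C4 is the terminal methylene carbon of the diene unit, doubly bonded to C5 in the drawn reactant and the carbon of the methyl group in the drawn ketene. According to the computed charges, the largest shift toward negative charge among the named atoms on the way to the transition state is C4's: 0.14 e. For the six named atoms of the ring, from the hydroxyl oxygen round to the methylene carbon, of the whole shift in charge on the named atoms about half lies before the transition state. The position of the methylene carbon relative to the hydroxyl bond and the bond to the carbonyl carbon is plain from the drawing: neither O1-H1 nor C2-C6 ends at C4. The only forming or breaking bond at C4 is the new bond to the former H1. For the release of formaldehyde from the hydroxymethyl ketone the calculation yields a 50.9 kcal/mol barrier in electronic energy above the minimum at the reactant end of the path at ωB97M-V/def2-TZVP//B3LYP-D3(BJ)/def2-SVP in the gas phase.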